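Which bonds does the step `C[N-:7][N+:5]#[C:4]C(F)(F)F.C[C:2]#[C:8]CO>>C[n:7]1[n:5][c:4](C(F)(F)F)[c:2](C)[c:8]1CO` make, and how does it stand within its class? As drawn, from left to right, this step is a 1,3-dipolar cycloaddition of a nitrile imine to an alkyne.

In the nitrile imine, a methyl group sits on N7, which carries the formal negative charge, and a trifluoromethyl group sits on C4, at the other end of the chain of N7, N5 and C4. N5, between them, carries the formal positive charge and is drawn with a triple bond to C4. The alkyne is an open-chain alcohol of four carbons: C2 bears a methyl group, C8 bears a hydroxymethyl group, and C2-C8 is the triple bond between them. On the product side stands one molecule, a pyrazole: a five-membered ring of N7, N5, C4, C2 and C8, with the two nitrogens adjacent. Two bonds are new. C4-C2 forms between the carbon bearing the trifluoromethyl group and the carbon bearing the methyl group, and N7-C8 forms between the nitrogen bearing the methyl group and the carbon bearing the hydroxymethyl group. No pair of atoms bonded on the left is parted on the right. C4-N5 and C2-C8, each drawn triple on the left, stand as ring bonds on the right, and the product carries no formal charges.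

The comparison is of electronic energies in the gas phase; both levels are run on one set of geometries, from B3LYP-D3(BJ)/def2-SVP; by reaction energy is meant the difference between the separate, relaxed molecules of the two sides. At B3LYP-D3(BJ)/def2-SVP this step's reaction energy is -117.1 kcal/mol; at B3LYP-D3(BJ)/def2-TZVP it is -106.5 kcal/mol, a shift of +10.6 kcal/mol. Among the 384 steps counted for this class, the median shift is +8.7 kcal/mol, with eight of ten between +7.9 kcal/mol and +10.2 kcal/mol; this step, one of those counted, lies over that span. For a further step in this class, the reaction energy at B3LYP-D3(BJ)/def2-TZVP is estimated as the one at B3LYP-D3(BJ)/def2-SVP plus 8.7 kcal/mol; 1.5 kcal/mol is the margin (how far that span reaches from its median); it is the shift's spread that the margin measures: how near either level comes to the true value is another matter. Worked on this step, -117.1 kcal/mol plus 8.7 kcal/mol makes -108.4 kcal/mol; the calculation at B3LYP-D3(BJ)/def2-TZVP has -106.5 kcal/mol; the difference, 1.9 kcal/mol, is outside the margin.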